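`C[C@:6]1([N+](=O)[O-])[CH:2]=[CH:9][O:5]1`

Two groups sit on C6 in the step `C[C@:6]1([N+](=O)[O-])[CH:2]=[CH:9][O:5]1>>C/[C:6]([N+](=O)[O-])=[CH:2]/[CH:9]=[O:5]`: a methyl group and a nitro group, the nitrogen of which carries a formal positive charge and one of its oxygens a formal negative charge. The step drawn here, read from left to right, is a four-electron ring opening of a 2H-oxete. The reactant holds a four-membered ring of O5, C6, C2 and C9, taken in that order around the ring. C6 is the ring's saturated carbon: its four bonds run to O5, C2, the methyl carbon and the nitro nitrogen, and it is drawn as a stereocentre of one defined configuration. C2 and C9 share the ring's double bond, and each bears one hydrogen as its only substituent outside the ring. O5 is the one oxygen of the ring, and it links C9 to C6. Of the ring bonds, O5-C6 breaks, and it is the one bond drawn as broken in this step. No bond forms between atoms that were unbonded in the reactant; the three remaining ring bonds stay as links of an open chain. C9-C2 drops to a single bond. C2-C6 rises to a double bond, which carries the methyl and nitro groups at its C6 end and one hydrogen at C2. O5-C9 rises to a double bond, and C9, with its hydrogen, is now an aldehyde carbon. The stereocentre at C6 is gone, and the drawn product places C9 trans to the methyl group across C2-C6. Geometries from B3LYP-D3(BJ)/def2-SVP; on them electronic energies in the gas phase, barriers from the reactant at its lowest located minimum. 26.4 kcal/mol at B3LYP/def2-SVP, 26.0 kcal/mol at B3LYP-D3(BJ)/def2-SVP: this step's barrier moves by -0.4 kcal/mol between the two. The 206 steps of its class computed alike show -0.5 kcal/mol in the median for that change, eight of ten between -0.9 kcal/mol and 0.0 kcal/mol: this step lies inside that span. The class's median move, -0.5 kcal/mol, is small: what counts on a next step of this class computed alike is the allowance: the barrier at B3LYP/def2-SVP with the median added came within 0.5 kcal/mol of the barrier at B3LYP-D3(BJ)/def2-SVP in eight of ten or more of these steps. Tried on this step: 25.9 kcal/mol expected, 26.0 kcal/mol found at B3LYP-D3(BJ)/def2-SVP: off by 0.1 kcal/mol, inside the allowance.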